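The ring in which the bonds change holds five atoms at the saddle point of `C/[C:4](CC#N)=[S+:6]\[O-:7].FC(F)(F)[C:5]#[CH:2]>>C[C@@:4]1(CC#N)[S:6][O:7][C:5](C(F)(F)F)=[CH:2]1`: C4, S6, O7, C5 and C2. As drawn, from left to right, this step is a 1,3-dipolar cycloaddition of a sulfine (a thiocarbonyl oxide) to an alkyne. In the sulfine, C4 carries a methyl group and a cyanomethyl group and is doubly bonded to S6, which bears the formal positive charge; O7, on S6, bears the formal negative charge. In the alkyne, C5 carries the trifluoromethyl group and C2 is the terminal carbon with its hydrogen. Reading the two sides against each other, C4-C2 and O7-C5 are the new bonds. C4-S6 drops to a single bond. The triple bond C2-C5 ends as a double bond. In the product, C4 is bonded to S6 and C2, and O7 links S6 to C5, so a five-membered ring closes.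

The saddle point and the minima on both sides were optimised at B3LYP-D3(BJ)/def2-SVP in the gas phase; every other level named below is a single point on those structures. How high does the barrier come out at each level? How far apart do the numbers stand from one level to the next? And what does the reaction energy come to? The level is B3LYP-D3(BJ)/def2-SVP in the gas phase and the energies are given in electronic energy, unless something else is named; a barrier is counted from the separated molecules.

At the level of the optimisation itself, the calculation gives a barrier of 12.7 kcal/mol in electronic energy above the separated molecules at B3LYP-D3(BJ)/def2-SVP in the gas phase. The first single point yields a barrier of 16.8 kcal/mol in electronic energy above the separated molecules at M06-2X/6-311+G(d,p)//B3LYP-D3(BJ)/def2-SVP in the gas phase. With the same functional and another basis set, the saddle point stands at a barrier of 22.3 kcal/mol in electronic energy above the separated molecules at M06-2X/def2-TZVP//B3LYP-D3(BJ)/def2-SVP in the gas phase. A further functional on that basis set comes to a barrier of 21.9 kcal/mol in electronic energy above the separated molecules at ωB97M-V/def2-TZVP//B3LYP-D3(BJ)/def2-SVP in the gas phase. The remaining level, again on that basis set, yields a barrier of 25.3 kcal/mol in electronic energy above the separated molecules at ωB97X-D/def2-TZVP//B3LYP-D3(BJ)/def2-SVP in the gas phase.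

Now the reaction energies, in the same order of levels. The optimised structures themselves give a -65.0 kcal/mol reaction energy in electronic energy between the separate, relaxed molecules of the two sides at B3LYP-D3(BJ)/def2-SVP in the gas phase. The first single point comes to a -64.1 kcal/mol reaction energy in electronic energy between the separate, relaxed molecules of the two sides at M06-2X/6-311+G(d,p)//B3LYP-D3(BJ)/def2-SVP in the gas phase. The change of basis set brings a -54.1 kcal/mol reaction energy in electronic energy between the separate, relaxed molecules of the two sides at M06-2X/def2-TZVP//B3LYP-D3(BJ)/def2-SVP in the gas phase. The next functional yields a -54.3 kcal/mol reaction energy in electronic energy between the separate, relaxed molecules of the two sides at ωB97M-V/def2-TZVP//B3LYP-D3(BJ)/def2-SVP in the gas phase. The remaining level closes the series with a -51.9 kcal/mol reaction energy in electronic energy between the separate, relaxed molecules of the two sides at ωB97X-D/def2-TZVP//B3LYP-D3(BJ)/def2-SVP in the gas phase.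

What remains is the barrier at each single point, held against the level of the optimisation. For the first single point, set against B3LYP-D3(BJ)/def2-SVP, M06-2X/6-311+G(d,p)//B3LYP-D3(BJ)/def2-SVP raises the barrier, counted from the separated molecules, by 4.2 kcal/mol, both in electronic energy in the gas phase. With the other basis set, set against B3LYP-D3(BJ)/def2-SVP, M06-2X/def2-TZVP//B3LYP-D3(BJ)/def2-SVP raises the barrier, counted from the separated molecules, by 9.6 kcal/mol, both in electronic energy in the gas phase. Turning to the next functional, set against B3LYP-D3(BJ)/def2-SVP, ωB97M-V/def2-TZVP//B3LYP-D3(BJ)/def2-SVP raises the barrier, counted from the separated molecules, by 9.2 kcal/mol, both in electronic energy in the gas phase. For the remaining level, set against B3LYP-D3(BJ)/def2-SVP, ωB97X-D/def2-TZVP//B3LYP-D3(BJ)/def2-SVP raises the barrier, counted from the separated molecules, by 12.6 kcal/mol, both in electronic energy in the gas phase.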